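Three groups meet at the carbonyl carbon of `O=[C:3]([CH:8]=[N+:7]=[N-:6])[CH2:9]Cc1cccc(Cl)c1`. C3 carries the oxygen by a double bond, and its two carbon neighbours are C8, the diazo carbon, and C9, a methylene carbon. C8 bears one hydrogen and the two nitrogens: N7 is bound to it and N6 stands at the end of the chain, with the positive formal charge drawn on N7 and the negative one on N6. C9 bears two hydrogens and continues into a second methylene, which has no label and joins the benzene ring. That ring carries a chlorine meta to the chain. Neither the ring nor the chlorine stands on a bond that changes, and the second methylene lies between them and C9.

The reaction as drawn, `O=[C:3]([CH:8]=[N+:7]=[N-:6])[CH2:9]Cc1cccc(Cl)c1>>[N:6]#[N:7].O=[C:3]=[CH:8][CH2:9]Cc1cccc(Cl)c1`, takes one molecule to two. In this step C9 moves from C3 to C8: C9-C8 forms, C9-C3 breaks, and C8-N7 breaks. C3-C8 rises to a double bond. N6 and N7, drawn with a double bond between them in the reactant, leave as dinitrogen, `N#N`, with a triple bond.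

The organic product is the ketene `O=[C:3]=[CH:8][CH2:9]Cc1cccc(Cl)c1`. Its oxygen remains on C3, which now has two double bonds, one to the oxygen and one to C8. C8 keeps its hydrogen and carries the chain in place of the nitrogens. The methylene C9 keeps both hydrogens and its link to the second methylene. The atoms now run C3, C8, C9, where in the reactant they ran C8, C3, C9. The benzene ring and its chlorine arrive in the ketene unaltered, at the end of the same two-carbon chain.

This reaction's class has a card, which rests on 56 reactions of our own computing; each is, as drawn, a Wolff rearrangement, and has a path that joins its two ends; all of them start from a diazoketone in which a primary carbon shifts (Wolff). A barrier counts from the minimum at the reactant end of the path; all energies are electronic, at ωB97M-V/def2-TZVP//B3LYP-D3(BJ)/def2-SVP in the gas phase. On the card the middle eight tenths of the barriers run from 33.0 kcal/mol to 36.1 kcal/mol, around a median of 34.0 kcal/mol. How far such an estimate carries, the members show: left out in turn and given the median of the others, they are missed by 1.0 kcal/mol on the mean; for 88% of them the estimate lies within two kcal/mol. For this reaction the estimate, the median of the other members, is 34.0 kcal/mol. The barrier from the calculation itself is 34.3 kcal/mol. This barrier lies inside the span in which eight of ten of the card's barriers lie. The estimate came out 0.3 kcal/mol too low, a miss smaller than the card's mean error of 1.0 kcal/mol. At the saddle point, C9-C8 measures 2.20 Å to 2.24 Å in eight of ten of the card's reactions, 2.22 Å by the card's estimate and 2.22 Å in the calculation; C9-C3 measures 1.59 Å to 1.64 Å in eight of ten of the card's reactions, 1.60 Å by the card's estimate and 1.60 Å in the calculation; C8-N7 measures 2.11 Å to 2.23 Å in eight of ten of the card's reactions, 2.19 Å by the card's estimate and 2.18 Å in the calculation. Judged by how far the bond changes have come, the transition state is central.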